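The bonds that have to break in `COC(=O)O[C:2]1=[CH:7][C@H:3](C)[S:1](=O)(=O)[CH2:6]1>>COC(=O)O[C:2](/[CH:7]=[CH:3]/C)=[CH2:6].O=[S:1]=O` are C3-S1 and C6-S1, the two links that hold the sulfur in its ring. As drawn, from left to right, this step is a cheletropic loss of sulfur dioxide from a 3-sulfolene to a diene. The reactant, `COC(=O)O[C:2]1=[CH:7][C@H:3](C)[S:1](=O)(=O)[CH2:6]1`, is a five-membered ring of four carbons and one sulfur, and the sulfur bears two oxo oxygens. Around the ring the atoms run S1, C3, C7, C2, C6. In this drawing C7-C2 is the double bond, while C3-C7 and C2-C6 are single bonds. C3 carries a methyl group and one hydrogen and is a stereocentre, C7 carries one hydrogen and C6 two hydrogens. C2 carries no hydrogen; its substituent is a methyl carbonate group, bonded through oxygen. One product, `O=[S:1]=O`, is S1 with its two oxygens and with neither carbon attached. The other, `[CH2:6]=[C:2](/[CH:7]=[CH:3]/C)OC(=O)OC`, is an open-chain diene whose four-carbon chain runs C6, C2, C7, C3. In it C3-C7 rises to a double bond and C2-C6 rises to a double bond, while C7-C2 drops to a single bond. C6 is now a methylene end, and C3 is no longer a stereocentre. The double bond C3-C7 is drawn trans, with C2 opposite the methyl group. The geometries come from B3LYP-D3(BJ)/def2-SVP and stay the same at both levels; the comparison is of electronic energies in the gas phase; reaction energies are differences between the separate, relaxed molecules of the two sides. This step's reaction energy is -1.5 kcal/mol at B3LYP/def2-SVP and 6.4 kcal/mol at B3LYP-D3(BJ)/def2-SVP, a shift of +7.9 kcal/mol; the two levels give the reaction energy opposite signs. Within the class, over 493 counted steps, the median shift is +7.6 kcal/mol, with eight of ten between +6.3 kcal/mol and +10.1 kcal/mol; this step, one of those counted, lies inside that span. On a further step of the class, the class's rule gives its reaction energy at B3LYP-D3(BJ)/def2-SVP as the one at B3LYP/def2-SVP plus 7.6 kcal/mol; the margin is 2.5 kcal/mol, as far as that span reaches from the median; that margin is on the change of level alone. For this step the rule yields -1.5 kcal/mol plus 7.6 kcal/mol, that is 6.1 kcal/mol, where B3LYP-D3(BJ)/def2-SVP gives 6.4 kcal/mol; the difference, 0.3 kcal/mol, is inside the margin. This step's reaction energy is better taken from ωB97M-V/def2-TZVP, which on the same geometries gives +15.9 kcal/mol.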